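At the reactant end of the path stand two molecules, drawn here with labels on the reacting atoms: `COc1cccc([C:4]#[N+:7][S-:8])c1.C[C:5]#[C:9]Br>>COc1cccc(-[c:4]2[n:7][s:8][c:9](Br)[c:5]2C)c1`. The step drawn here, read from left to right, is a 1,3-dipolar cycloaddition of a nitrile sulfide to an alkyne.

Take the left partner, `COc1cccc([C:4]#[N+:7][S-:8])c1`. C4 is joined by a triple bond to N7, and N7 is joined by a single bond to S8. N7 carries a positive formal charge and S8 a negative one. C4 also bears a benzene ring, and on that ring a methoxy group stands meta to C4. The other partner is `C[C:5]#[C:9]Br`. Its C5 and C9 are joined by a triple bond; C5 bears a methyl group and C9 a bromine atom.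

The product as drawn is `COc1cccc(-[c:4]2[n:7][s:8][c:9](Br)[c:5]2C)c1`. It holds a five-membered ring of one nitrogen, one sulfur and three carbons. Two bonds form, C4-C5 and S8-C9, and they close that ring. In the ring, C9 keeps the bromine, C5 keeps the methyl group and C4 keeps the benzene ring. The methoxy group takes no part in the drawn bond changes.

To follow the two new bonds along the path, energies and bond orders are needed. Barriers are counted from the complex of the two partners; unless something else is named they are given in electronic energy, in the gas phase, at B3LYP-D3(BJ)/def2-SVP. By bond order is meant the Wiberg bond order in the IAO basis, by charge the IAO charge. Look now at the distance between C4 and C5 and at the one between S8 and C9. 2% into the stretch of the path in which the bonds change, the electronic energy at B3LYP-D3(BJ)/def2-SVP in the gas phase stands at 15.5 kcal/mol above the complex of the two partners; C4-C5 is 2.71 Å long (bond order 0.05), S8-C9 is 2.85 Å long (0.09).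

The two new bonds reach out from C4 and S8, the two neighbours of N7. Where on the path does the transition state lie? The transition state lies at 24% of the stretch of the path in which the bonds change. Judged by how far the bond changes have come, the transition state is early.

How high does the transition state stand? The climb comes out as a 19.4 kcal/mol barrier in electronic energy above the complex of the two partners at B3LYP-D3(BJ)/def2-SVP in the gas phase. Beside it stands a 20.8 kcal/mol barrier in electronic energy above the complex of the two partners at ωB97M-V/def2-TZVP//B3LYP-D3(BJ)/def2-SVP in the gas phase. The path runs in one stage.

In the drawn ring, C5 and C9 stay bonded to each other, and each of them takes on one new partner. What do C4-C5 and S8-C9 look like at a point further along the stretch? 75% into the stretch of the path in which the bonds change, the electronic energy at B3LYP-D3(BJ)/def2-SVP in the gas phase stands at 25.4 kcal/mol below the complex of the two partners; C4-C5 is 1.69 Å long (bond order 0.94), S8-C9 is 2.15 Å long (0.87). At 75% of that stretch the path is not yet at its end: the energy there lies 45.2 kcal/mol above the minimum at the product end of the path. The step has a reaction energy in electronic energy between the minima at the two ends of the path at B3LYP-D3(BJ)/def2-SVP in the gas phase that comes to -70.6 kcal/mol. B3LYP-D3(BJ)/def2-SVP puts this step's reaction energy too high: on the same geometries ωB97M-V/def2-TZVP gives -80.3 kcal/mol.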